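The forecaster thought at once of a ring folding in on itself. The starting material `C[c:1]1[cH:5][cH:6]o[c:2]1O` is a five-membered ring holding one oxygen, with a hydroxyl group on C2 and a methyl group on C1. The two carbons next to the ring oxygen are C2 and C6. In the product `C[C:1]1=[CH:5][C@@H:6]2O[C@:2]12O` the bond C2-C6 forms across the ring, so C2, C6 and the oxygen make a three-membered ring that shares an edge with a four-membered ring of C1, C5, C6 and C2. As drawn, no bond breaks.

The forecaster reasoned that the whole cost would lie in giving up the delocalized ring and in building two small fused rings at once. It reasoned that the hydroxyl and methyl groups would shift this cost only slightly. The product was expected to be a high-energy isomer, and the forecaster argued that a step so costly in energy should have a transition state looking like the product. On the distance, the forecaster held that C2 and C6 would need no long approach, since they already face each other across the ring. The gap at the saddle point was expected to lie between the starting separation and the final single bond.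

Now to the geometry of the saddle point. The calculation gives a C2-C6 distance of 1.88 Å at the transition state, and it gives a C2-C6 distance of 1.46 Å at the product end of the path. The reacting atoms C2 and C6 form a ring of three atoms there with the bridging oxygen, and the calculation finds a single imaginary frequency of 577i cm-1. As for the course of the change, the path runs in one stage.

How far has the bonding moved at that point? A word on definitions: charges are IAO charges and bond orders are Wiberg bond orders in the IAO basis, at B3LYP-D3(BJ)/def2-SVP. The calculation gives a bond order of 0.41 for C2-C6 at the transition state, and C2-C6 stands at 37% of its change in bond order. Around the rest of the ring it finds a bond order of 0.94 for C2-C1, a bond order of 1.66 for C1-C5 and a bond order of 1.14 for C6-C5. The charges on the two joining carbons can be followed too. The calculation puts a charge of 0.36 e on C2 at the reactant end of the path and a charge of -0.01 e on C6. At the saddle point it gives a charge of 0.53 e on C2 at the transition state and a charge of -0.20 e on C6.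

Then the energies, and here a convention is needed: what follows is electronic energy at M06-2X/def2-TZVP on geometries from B3LYP-D3(BJ)/def2-SVP in the gas phase wherever nothing else is named, with each barrier counted from the minimum at the reactant end of the path. For the climb the calculation gives a barrier of 93.2 kcal/mol in electronic energy above the minimum at the reactant end of the path at M06-2X/def2-TZVP//B3LYP-D3(BJ)/def2-SVP in the gas phase. For the whole step it gives a reaction energy of 64.3 kcal/mol in electronic energy between the minima at the two ends of the path at M06-2X/def2-TZVP//B3LYP-D3(BJ)/def2-SVP in the gas phase.

That leaves the three guesses, taken one at a time. On the length of the new bond, the blind forecast of 1.95 Å for C2-C6 at the transition state came out 0.07 Å too long, which counts as a hit. On the place of the saddle point along the path, the blind forecast that the transition state would be late does not hold: the saddle point is early. On the height of the climb, the blind forecast of 57.0 kcal/mol for the barrier in electronic energy above the minimum at the reactant end of the path at M06-2X/def2-TZVP//B3LYP-D3(BJ)/def2-SVP in the gas phase came out 36.2 kcal/mol too low.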